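One bond has to be broken in `C[C:1]1=[CH:9][C@@H:3](c2ccncc2)[O:5]1>>C[C:1](/[CH:9]=[CH:3]/c1ccncc1)=[O:5]`: O5-C3, the ring bond between the oxygen and the carbon that bears the pyridine ring. No pair of atoms that stands unbonded in the reactant becomes bonded in the product. Three bonds change their order as drawn: O5-C1 rises to a double bond, C9-C3 rises to a double bond, and C1-C9 drops to a single bond.

The reactant `C[C:1]1=[CH:9][C@@H:3](c2ccncc2)[O:5]1` holds a four-membered ring of three carbon atoms and one oxygen atom. The methyl group stands on C1 and the pyridine ring on C3. O5 is bonded to C1 and C3 in the reactant, and to C1 alone in the product `C[C:1](=[O:5])/[CH:9]=[CH:3]/c1ccncc1`. C9 carries one hydrogen atom and stands between C1 and C3 on both sides of the arrow. C3 is a stereocentre in the reactant and a doubly bonded carbon in the product, where the drawing shows a trans arrangement across C9-C3. The methyl group and the pyridine ring carry no bond that changes.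

The step drawn here, read from left to right, is a four-electron ring opening of a 2H-oxete.

Three things are open: how the path runs, where on it the transition state lies, and how high that transition state stands above the reactant end. In how many stages does the path run? The path runs in one stage.

Throughout what comes now, the level is B3LYP-D3(BJ)/def2-SVP in the gas phase and the energies are given in electronic energy, unless something else is named; a barrier is counted from the minimum at the reactant end of the path. For the bonds, bond orders are Wiberg bond orders in the IAO basis.

Take the bond O5-C3 on the computed path: 5% into the stretch of the path in which the bonds change, the electronic energy at B3LYP-D3(BJ)/def2-SVP in the gas phase stands at 7.8 kcal/mol above the minimum at the reactant end of the path; O5-C3 is 1.57 Å long (bond order 0.86). Along the same path, O5-C3 is again the bond to look at: 50% into that stretch the energy stands at 19.5 kcal/mol; O5-C3 is 1.92 Å long (bond order 0.58). The point at 50% of that stretch is not the path's end: its energy stands 50.3 kcal/mol above the minimum at the product end of the path. The step has a reaction energy of -30.8 kcal/mol in electronic energy between the minima at the two ends of the path at B3LYP-D3(BJ)/def2-SVP in the gas phase.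

Where does the transition state lie? The transition state lies at 56% of the stretch of the path in which the bonds change. Judged by how far the bond changes have come, the transition state is central. Where on the stretch does O5-C3 reach the midpoint of its change? O5-C3 reaches half of its change at 58% of the stretch of the path in which the bonds change.

And how high does the transition state stand? The calculation finds a barrier in electronic energy above the minimum at the reactant end of the path at B3LYP-D3(BJ)/def2-SVP in the gas phase that comes to 19.9 kcal/mol. Beside it stands a barrier in electronic energy above the minimum at the reactant end of the path at ωB97M-V/def2-TZVP//B3LYP-D3(BJ)/def2-SVP in the gas phase that comes to 23.8 kcal/mol.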